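`CC(C)(C)O[C:2]1=[CH:3][C:5](=O)[C@@H:4]1C#N`

Which bonds have to be made and broken among C2, C3, C4 and C5 is read from the reaction as drawn: `CC(C)(C)O[C:2]1=[CH:3][C:5](=O)[C@@H:4]1C#N>>CC(C)(C)O/[C:2]([CH:3]=[C:5]=O)=[CH:4]/C#N`. As drawn, from left to right, this step is an electrocyclic ring opening of a cyclobutenone to a vinylketene. The reactant is a four-membered all-carbon ring that holds a ketone and a double bond. In this ring C5 is the carbonyl carbon, C2 and C3 are the doubly bonded pair, and C4 is a stereocentre bonded to both C2 and C5. C2 carries the tert-butoxy group through its oxygen, C3 carries one hydrogen, and C4 carries one hydrogen and the cyano group. The product is an open chain: C5 is the central carbon of the ketene, doubly bonded to C3 and to its oxygen. C5-C4 breaks, and the ring opens there. C2-C4 rises to a double bond, C5-C3 rises to a double bond, and C3-C2 drops to a single bond. C4 is a stereocentre in the reactant alone. The product instead has a defined alkene geometry, with the tert-butoxy group on C2 and the cyano group on C4 on opposite sides of C2-C4. By reaction energy is meant the difference between the minima at the two ends of the path; electronic energies in the gas phase are used throughout; one set of geometries, optimised at B3LYP-D3(BJ)/def2-SVP, serves both levels. At M06-2X/def2-TZVP this step's reaction energy is -0.2 kcal/mol; at ωB97M-V/def2-TZVP it is 2.2 kcal/mol: a shift of +2.4 kcal/mol; the reaction energy's sign turns between the two levels. Over 127 counted steps of this class, the same change of level shifts the reaction energy by +2.6 kcal/mol in the median, by +2.1 kcal/mol to +3.4 kcal/mol in eight of ten; this step is among those counted and lies inside that span. Given a further step of the class, its reaction energy at M06-2X/def2-TZVP plus 2.6 kcal/mol stands for the one at ωB97M-V/def2-TZVP, usually to within 0.8 kcal/mol, that span's farthest reach from its median; what the margin covers is the shift's spread among the counted steps, not the error of either level. Worked on this step, -0.2 kcal/mol plus 2.6 kcal/mol makes 2.4 kcal/mol; the calculation at ωB97M-V/def2-TZVP has 2.2 kcal/mol; the two values lie 0.2 kcal/mol apart, inside the margin.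

How often such an estimate holds was counted on some computed cases of the class; for further cases it may hold less often.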